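The bonds at stake in `C[C:4](=O)[NH2:1].C[C:6](O)=[C:9](C)C>>C[C:4](=O)[C@@:6](C)(O)[C:9](C)(C)[NH2:1]` are C6-C4 and C9-N1, to be made, C4-N1, to be broken, and C6-C9, which drops to a single bond. The steps of one class all share one pattern of changing bonds between the same elements; in this step a carbon-carbon bond forms, a carbon-nitrogen bond forms, a carbon-nitrogen bond breaks and a carbon-carbon double bond becomes a single bond; the members are steps that start from two molecules, taken from a public data set and computed anew. The sorting looks at the changing bonds and at which of them share an atom, at nothing beyond in the molecules; the members hold up to 10 non-hydrogen atoms.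

The left-hand molecule is acetamide: C4 is its carbonyl carbon, and it carries a methyl group, the carbonyl oxygen and the nitrogen N1, an amino nitrogen with two hydrogens. The right-hand molecule is an enol: C6 carries a methyl group and a hydroxyl group and stands double-bonded to C9, which carries two methyl groups. Both reacting pairs are neighbours at the start, C4 with N1 in the amide and C6 with C9 in the enol. What a chemist sees on the drawing is the amide's carbon-nitrogen bond split across the enol's carbon-carbon double bond: C4 goes over to C6, and N1 goes over to C9. At the saddle point C4, N1, C9 and C6 form a ring of four atoms. In the product C4 is a ketone carbon; C6 now bears C4 besides its methyl and hydroxyl groups and is a stereocentre as drawn; C9 now bears the amino nitrogen besides its two methyl groups.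

Geometries from B3LYP-D3(BJ)/def2-SVP; on them electronic energies in the gas phase, barriers from the separated molecules. At B3LYP/def2-SVP this step's barrier is 60.7 kcal/mol, at B3LYP-D3(BJ)/def2-SVP 51.5 kcal/mol: a move by -9.2 kcal/mol. That move has a median of -7.1 kcal/mol in its class (217 steps computed alike) and runs from -9.3 kcal/mol to -5.9 kcal/mol in eight of ten: this step lies inside that span. For a next step of this class computed alike, add the class's median to its barrier at B3LYP/def2-SVP and allow 2.2 kcal/mol either way for the barrier at B3LYP-D3(BJ)/def2-SVP: it held in eight of ten or more of these steps. On this step itself the barrier at B3LYP/def2-SVP lies 9.2 kcal/mol from the one at B3LYP-D3(BJ)/def2-SVP; the median added brings it to 53.6 kcal/mol, 2.1 kcal/mol away: within the allowance. This step is one of the 217 steps counted.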